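`[CH:4]#[N+:9][S-:2].C[C:8](C)=[CH:6]c1ncco1`

Look at what stays the same in both reactions. One partner is `[CH:4]#[N+:9][S-:2]`, a chain of three atoms with a positive charge on N9 and a negative charge on S2. The other partner always has a carbon-carbon double bond, C8-C6, with two methyl groups on C8 and one hydrogen on C6. Here is the reaction you will follow: `[CH:4]#[N+:9][S-:2].C[C:8](C)=[CH:6]c1ncco1>>C[C:8]1(C)[CH:4]=[N:9][S:2][C@@H:6]1c1ncco1`. What happens to the atoms? Two bonds form, C4-C8 and S2-C6, and a ring closes. C8-C6 drops to a single bond, and C4-N9 goes from triple to double as drawn.

What differs between the two reactions? Only the group on C6. In `C[C:8](C)=[CH:6]c1ncco1` it is the oxazol-2-yl ring, and in `C[C:8](C)=[CH:6]C=O` it is the formyl group. Notice where that puts the change: directly on an atom that gains a bond, the new one to S2, and next to C8, the atom that gains the other new bond. That leaves you with two questions. Does swapping the group on C6 alter the barrier? And what happens at the transition state, at S2-C6 on the changed carbon and at C4-C8 one atom away?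

What follows is electronic energy at ωB97M-V/def2-TZVP on geometries from B3LYP-D3(BJ)/def2-SVP in the gas phase wherever nothing else is named, with each barrier counted from the separated molecules. Take the barrier now. In the calculation, going from the formyl member to the oxazol-2-yl member raises the barrier in electronic energy above the separated molecules at ωB97M-V/def2-TZVP//B3LYP-D3(BJ)/def2-SVP in the gas phase by 2.2 kcal/mol, from 9.2 kcal/mol to 11.4 kcal/mol.

Now open up each transition state and take the two new bonds one at a time. The group stands on C6. The bond to ask about is S2-C6. How far apart are S2 and C6 in each structure? The calculation finds that S2-C6 at the transition state of the formyl member, 2.89 Å, is shorter than that bond at the transition state of the oxazol-2-yl member, 2.97 Å. Next you turn to the bond one atom away from the change, C4-C8, and to how far each new bond has come. The bond orders are of Wiberg's kind, in the IAO basis, at B3LYP-D3(BJ)/def2-SVP. On that footing, the two members are about the same in the C4-C8 distance, the share of its change in bond order that C4-C8 has made and the share of its change in bond order that S2-C6 has made, all at the transition state. Where does each transition state stand on the path as a whole? The transition state is early in both members.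

Where does each reaction end up? As computed, the reaction energy in electronic energy between the separate, relaxed molecules of the two sides at ωB97M-V/def2-TZVP//B3LYP-D3(BJ)/def2-SVP in the gas phase for the formyl member, -49.1 kcal/mol, and that for the oxazol-2-yl member, -48.2 kcal/mol, are about the same. You can also read the two barriers with the method that gave the structures: the barrier in electronic energy above the separated molecules at B3LYP-D3(BJ)/def2-SVP in the gas phase for the oxazol-2-yl member, 5.7 kcal/mol, is higher than that for the formyl member, 4.2 kcal/mol.

Which distance at the transition state goes with the barrier in this pair?

In this pair the lower barrier in electronic energy above the separated molecules at ωB97M-V/def2-TZVP//B3LYP-D3(BJ)/def2-SVP in the gas phase goes with the shorter S2-C6 distance at the transition state.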